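`C/[C:1](N)=[N:7]\[CH2:8][NH2:9]`

A: Start with C1. It carries a methyl group and an amino group, and it is double-bonded to N7. N7 is single-bonded to C8, a methylene carbon, and C8 carries the amino nitrogen N9.

B: And the reaction as drawn?

A: The step is `C/[C:1](N)=[N:7]\[CH2:8][NH2:9]>>C[C:1](N)([N:7]=[CH2:8])[NH2:9]`.

B: What does C1 carry on the right-hand side?

A: The same methyl and amino groups, then N7 by a single bond, and N9 as a second amino group. That puts three nitrogens on one carbon. N7 is now double-bonded to C8, which has become a terminal methylene.

B: So which bonds change?

A: C1-N9 forms and C8-N9 breaks. C1-N7 drops to a single bond and C8-N7 rises to a double bond. The reacting atoms C1, N7, C8 and N9 form a ring of four atoms at the transition state.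

B: What would one expect from the structures alone?

A: The forecaster reasoned that the lone pair of N9 would attack C1. It expected the developing negative charge to go onto N7. The forecaster expected C8-N9 to break only once C1-N9 was substantially made. The lone pair of N7 would then push into C8 and expel N9. That would make an addition-like phase and a fragmentation-like phase, two stages through one saddle point.

B: And the cost of all that?

A: The forecaster argued that the ring of four atoms would be costly to reach. It reasoned that attack on a neutral carbon without acid assistance would be costly as well.

B: How would the transition state be placed?

A: The forecaster thought the conjugation across the amino nitrogen, C1 and N7 would be lost in the product. It concluded that the product would lie well above the reactant. That should push the transition state toward the product side and make it late.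

B: Then to the path. What are the numbers counted against?

A: What follows is electronic energy at B3LYP-D3(BJ)/def2-SVP in the gas phase wherever nothing else is named, with each barrier counted from the minimum at the reactant end of the path. Further, bond orders are Wiberg bond orders in the IAO basis.

B: Where do the two bonds at N9 stand at the midpoint of the stretch?

A: 50% into the stretch of the path in which the bonds change, the electronic energy at B3LYP-D3(BJ)/def2-SVP in the gas phase stands at 62.7 kcal/mol above the minimum at the reactant end of the path; C1-N9 is 1.63 Å long (bond order 0.75), C8-N9 is 1.71 Å long (0.72).

B: How high does the path go?

A: The climb comes out as a barrier of 63.0 kcal/mol in electronic energy above the minimum at the reactant end of the path at B3LYP-D3(BJ)/def2-SVP in the gas phase. Next to it stands a barrier of 61.4 kcal/mol in electronic energy above the minimum at the reactant end of the path at ωB97M-V/def2-TZVP//B3LYP-D3(BJ)/def2-SVP in the gas phase. For the height, the blind forecast of 39.0 kcal/mol for the barrier in electronic energy above the minimum at the reactant end of the path at B3LYP-D3(BJ)/def2-SVP in the gas phase came out 24.0 kcal/mol too low.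

B: Where on the path is that summit?

A: The transition state lies at 54% of the stretch of the path in which the bonds change. The blind forecast that the transition state would be late does not hold: judged by how far the bond changes have come, the transition state is central.

B: Look on past the summit. Where do the bonds at N9 stand there?

A: 73% into the stretch of the path in which the bonds change, the electronic energy at B3LYP-D3(BJ)/def2-SVP in the gas phase stands at 55.1 kcal/mol above the minimum at the reactant end of the path; C1-N9 is 1.56 Å long (bond order 0.89), C8-N9 is 1.99 Å long (0.31). At 73% of that stretch the path is not yet at its end: the energy there lies 45.8 kcal/mol above the minimum at the product end of the path. The step carries a reaction energy of 9.3 kcal/mol in electronic energy between the minima at the two ends of the path at B3LYP-D3(BJ)/def2-SVP in the gas phase.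

B: Do the two bonds at N9 change together or one after the other?

A: C1-N9 is half changed at 33% of the stretch of the path in which the bonds change, and C8-N9 is half changed at 62% of that stretch. C1-N9 is further along than C8-N9 at the transition state. The sequence: the blind forecast that C1-N9 would change before C8-N9 along the path holds: along the path C1-N9 changes before C8-N9.

B: And the shape of the path as a whole?

A: The forecast that the path would run in two stages does not hold: the path has a single stage.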